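This case turns on how much can be read from a drawing alone. The forecaster saw only the structures, the bonds that change, the level and the medium; it saw no number of the calculation. The reaction as drawn is `C1CC1[C:8]([CH:2]=[CH2:6])=[CH2:3].C/[CH:9]=[CH:7]/[N+](=O)[O-]>>C[C@@H:9]1[CH2:6][CH:2]=[C:8](C2CC2)[CH2:3][C@H:7]1[N+](=O)[O-]`. The step drawn here, read from left to right, is a Diels-Alder reaction. Partner A is `[CH2:6]=[CH:2][C:8](=[CH2:3])C1CC1`, which bears C2, C3, C6 and C8, and partner B is `C/[CH:9]=[CH:7]/[N+](=O)[O-]`, which bears C7 and C9.

Two bonds form, C6-C9 and C3-C7. C2-C8 rises to a double bond, while C6-C2, C8-C3 and C9-C7 each drop to a single bond. The cyclopropyl group stands on C8, the nitro group on C7 and the methyl group on C9. The product is a six-membered carbon ring that keeps one double bond, between C2 and C8.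

From these structures the forecaster reasoned that the nitro group would polarize partner B and make C9 the most electrophilic site. It expected C7 to carry the developing negative charge. The forecaster expected C6-C9 to be short at the transition state because C9 was the electrophilic end. It expected C3-C7 to stay long because carbanionic character would build up at C7. The forecaster reasoned that the new bonds would be long and the ring atoms little pyramidalized, so the transition state should be early. The forecaster judged the pairing of C3 with C7 the less favorable one, so the barrier should be somewhat higher than for the other orientation.

The calculation locates an exo transition state, with the reacting atoms in a ring of six atoms. This saddle point has a single imaginary frequency of 450i cm-1, and the path has a single stage. On the C9 side the optimised structure has C6-C9 at 2.16 Å at the transition state; the forecast of 2.15 Å for C6-C9 turned out 0.01 Å too short, which counts as a hit. At C7 the same structure places C3-C7 at 2.38 Å. The forecast of 2.45 Å for C3-C7 turned out 0.07 Å too long, which counts as a hit. For scale, the path closes with C6-C9 at 1.53 Å at the product end of the path and C3-C7 at 1.52 Å.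

The next question concerns the bonds themselves. Charges are IAO charges and bond orders are Wiberg bond orders in the IAO basis, at B3LYP-D3(BJ)/def2-SVP. The two new bonds show a C6-C9 bond order of 0.39 at the transition state and a C3-C7 bond order of 0.28. Within partner A the calculation has a C2-C8 bond order of 1.31, a C6-C2 bond order of 1.51 and a C8-C3 bond order of 1.53. Partner B shows a C9-C7 bond order of 1.44. C6-C9 stands at 39% of its change in bond order, and C3-C7 stands at 28% of its change in bond order. On average the two forming bonds stand at 33% of their change in bond order, and the blind forecast that the transition state would be early holds: this is an early transition state.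

The orbitals of the separate partners come next, with the HOMO of partner A at -6.4 eV at B3LYP-D3(BJ)/def2-SVP and the LUMO of partner B at -2.4 eV at B3LYP-D3(BJ)/def2-SVP. The gap from the HOMO of partner B to the LUMO of partner A at B3LYP-D3(BJ)/def2-SVP, 7.2 eV, is larger than the gap from the HOMO of partner A to the LUMO of partner B at B3LYP-D3(BJ)/def2-SVP, 3.9 eV.

Turning to energy, the level is PBE0-D3(BJ)/def2-TZVP//B3LYP-D3(BJ)/def2-SVP in the gas phase, the energies are given in electronic energy and a barrier is counted from the separated molecules, unless something else is named. The cost of reshaping the partners and the return from their contact can be read as one account. The 17.9 kcal/mol of electronic energy to distort partner A, the 11.5 kcal/mol of electronic energy to distort partner B and the electronic interaction energy of -19.4 kcal/mol between them add up to the barrier of 10.0 kcal/mol in electronic energy above the separated molecules at B3LYP-D3(BJ)/def2-SVP in the gas phase. A continuum medium enters at this stage. The barrier, counted from the separated molecules, moves by 0.2 kcal/mol on the way from the gas phase into the SMD (solvation model based on density) continuum model of acetonitrile, at B3LYP-D3(BJ)/def2-SVP, in electronic energy: the two values count as about the same. For the whole step the calculation has a -52.6 kcal/mol reaction energy between the separate, relaxed molecules of the two sides, in electronic energy at PBE0-D3(BJ)/def2-TZVP//B3LYP-D3(BJ)/def2-SVP in the gas phase. On the height of the saddle point, level after level on the same structures (the saddle point and the minima on both sides, from B3LYP-D3(BJ)/def2-SVP), the barrier in electronic energy above the separated molecules in the gas phase reads 10.0 kcal/mol at B3LYP-D3(BJ)/def2-SVP, 9.5 kcal/mol at B3LYP-D3(BJ)/6-31G(d), 17.2 kcal/mol at ωB97M-V/def2-TZVP, 16.4 kcal/mol at ωB97X-D/6-311+G(d,p) and 11.5 kcal/mol at PBE0-D3(BJ)/def2-TZVP. The blind forecast of 17.0 kcal/mol for the barrier in electronic energy above the separated molecules at PBE0-D3(BJ)/def2-TZVP//B3LYP-D3(BJ)/def2-SVP in the gas phase turned out 5.5 kcal/mol too high.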